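Count the bonds to be made and broken in `CC(C)O[C:4](/[CH:8]=[CH:7]\[CH:6]=[CH2:2])=[C:5]=O>>CC(C)O[C:4]1=[CH:8][CH:7]=[CH:6][CH2:2][C:5]1=O`. C5-C2 forms, and it is the one new bond on the list; no bond breaks outright. The remaining changes run along the chain of carbons. C4-C8 rises to a double bond. C7-C6 rises to a double bond. C5-C4 drops to a single bond, C8-C7 drops to a single bond, and C6-C2 drops to a single bond. That makes six bonds that change for one new connection, and I accept none of this on the strength of a drawing alone.

The oxygen on C5 keeps its double bond on both sides of the arrow, and the isopropoxy group stays on C4. C2 starts as a methylene end and stands in the product as a ring methylene between C6 and C5. The drawn product has a six-membered ring of carbon atoms. The step drawn here, read from left to right, is a six-electron ring closure of a dienylketene to a cyclohexa-2,4-dienone.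

A drawing gives connections and stops there. It leaves plain questions open: how wide is the gap between C5 and C2 on the way, where does the transition state lie, how high is the barrier, and how many stages does the path have? Any number needs its terms stated. Barriers are counted from the minimum at the reactant end of the path; unless something else is named they are given in electronic energy, in the gas phase, at B3LYP-D3(BJ)/def2-SVP. By bond order is meant the Wiberg bond order in the IAO basis, by charge the IAO charge.

Look at C5 and C2, the two atoms that must join. How wide is the gap between them on the climb? At 25% of the stretch of the path in which the bonds change the electronic energy at B3LYP-D3(BJ)/def2-SVP in the gas phase is 2.4 kcal/mol above the minimum at the reactant end of the path, with C5-C2 at 2.38 Å (bond order 0.20).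

The transition state gets its own question. Where does it lie? The transition state comes at 27% of the stretch of the path in which the bonds change, and judged by how far the bond changes have come, the transition state is early.

How high is the barrier, and what does a second level of theory make of it? The calculation arrives at a barrier in electronic energy above the minimum at the reactant end of the path at B3LYP-D3(BJ)/def2-SVP in the gas phase that comes to 2.4 kcal/mol. Beside it stands a barrier in electronic energy above the minimum at the reactant end of the path at ωB97M-V/def2-TZVP//B3LYP-D3(BJ)/def2-SVP in the gas phase that comes to 4.9 kcal/mol.

How many stages does the path have? Along the path the bonds change in one stage.

And the new bond itself: where on the stretch does its change reach the midpoint? C5-C2 reaches half of its change at 52% of the stretch of the path in which the bonds change.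

What is left of the gap between C5 and C2 further along the path? At 75% of the stretch of the path in which the bonds change the electronic energy at B3LYP-D3(BJ)/def2-SVP in the gas phase is 15.8 kcal/mol below the minimum at the reactant end of the path, with C5-C2 at 1.84 Å (bond order 0.78).

The point at 75% of that stretch is not the path's end: its energy stands 22.2 kcal/mol above the minimum at the product end of the path. The step has a reaction energy in electronic energy between the minima at the two ends of the path at B3LYP-D3(BJ)/def2-SVP in the gas phase that comes to -38.0 kcal/mol.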